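The open-chain reactant `C/[N:7]=[C:8](C)/[C:6](N)=[CH:9]\O` is a chain of four reacting atoms, N7, C8, C6 and C9, drawn with a double bond at each end. N7 carries a methyl group and is doubly bonded to C8, which bears a second methyl group. C6 carries an amino group and is doubly bonded to C9, which bears a hydroxy group and one hydrogen. In the product `C[N:7]1[C:8](C)=[C:6](N)[C@@H:9]1O` the same four atoms make up a four-membered ring, and C9 has become a stereocentre. The two ends of the chain are joined: C9-N7 forms. Within the chain, C8-N7 drops to a single bond, C6-C9 drops to a single bond, and C6-C8 rises to a double bond. The reacting atoms form a ring of four atoms at the transition state.

What would one expect from these drawings alone? The forecaster reasoned that closing a small ring from an open conjugated chain should cost energy, so that the opening would be the easier direction. From this the forecaster inferred that the transition state should look like the ring, and it guessed a late position on the path. On the substituents, the forecaster argued that the hydroxy and amino groups would push electron density toward the enol end. The forecaster thought that the lone pair on nitrogen would then meet this density with repulsion. The forecaster assumed that nitrogen at one terminus should ease the closure somewhat compared with an all-carbon chain, and it guessed a barrier a little below that of such a chain. The forecaster pictured bond formation and the shift of the double bonds as one continuous motion, so that the path would have one stage.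

Two conventions are needed for the walk along the path. On the energies, barriers are counted from the minimum at the reactant end of the path; unless something else is named they are given in electronic energy, in the gas phase, at B3LYP-D3(BJ)/def2-SVP. On the bonds, by bond order is meant the Wiberg bond order in the IAO basis.

The quantity to watch is the distance between the two ends of the chain. On the way up, 25% into the stretch of the path in which the bonds change, the electronic energy at B3LYP-D3(BJ)/def2-SVP in the gas phase stands at 51.8 kcal/mol above the minimum at the reactant end of the path; C9-N7 is 2.33 Å long (bond order 0.23). The next place to look is the top of the profile, again at the contact between the chain ends. There, 50% into that stretch the energy stands at 57.9 kcal/mol; C9-N7 is 2.11 Å long (bond order 0.48).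

How high is the top? For the closure the calculation gives a barrier of 57.9 kcal/mol in electronic energy above the minimum at the reactant end of the path at B3LYP-D3(BJ)/def2-SVP in the gas phase. On the same geometries, the second method gives a barrier of 55.5 kcal/mol in electronic energy above the minimum at the reactant end of the path at ωB97M-V/def2-TZVP//B3LYP-D3(BJ)/def2-SVP in the gas phase. On the height: the blind forecast of 38.0 kcal/mol for the barrier in electronic energy above the minimum at the reactant end of the path at B3LYP-D3(BJ)/def2-SVP in the gas phase lies 19.9 kcal/mol under the calculated value.

Where on the path does the saddle point stand? According to the calculation, the transition state lies at 48% of the stretch of the path in which the bonds change. On the position: the blind forecast that the transition state would be late does not hold: judged by how far the bond changes have come, the transition state is central.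

There remains the form of the profile between the two minima. On this question, the forecast that the path would run in one stage holds: the path has a single stage.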